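The reactant `O=C(NC[CH3:9])[CH:1]=[C:8]=O` carries two functional ends on one chain. At one end stands a ketene unit: C8 bears a terminal oxygen and is doubly bonded to C1, and C1 in turn is attached to the carbonyl carbon of an amide group. At the other end the amide nitrogen carries an ethyl group, whose terminal methyl carbon is C9; H9 is one of the hydrogens on C9. In the product `O=C1NC[CH2:9][C:8](=O)[CH2:1]1` the chain has become a six-membered ring that holds the amide group and a ketone carbonyl at C8, with C9 and C1 as the two ring neighbours of C8. Reading the two structures against each other gives the list of changes. C9-C8 forms and closes the ring. C9-H9 breaks. C1-H9 forms, so that the hydrogen ends on the carbon between the two carbonyl groups. C1-C8 drops to a single bond. The reacting atoms C9, H9, C1 and C8 make up a ring of four atoms at the transition state.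

Several things are open. Where do the four atoms stand at the start of the stretch in which the bonds change, and what is the energy there? Where on that stretch does the transition state lie? How high is the barrier?

Two conventions are needed for what comes next: by bond order is meant the Wiberg bond order in the IAO basis, and unless something else is named, an energy here is an electronic energy at B3LYP-D3(BJ)/def2-SVP in the gas phase, and a barrier is counted from the minimum at the reactant end of the path.

At the reactant end of the stretch, the things to look at are the separation of C9 from the ketene carbon C8, the separation of H9 from C1, and the bond that still holds H9. In the computed path, 1% into the stretch of the path in which the bonds change, the electronic energy at B3LYP-D3(BJ)/def2-SVP in the gas phase stands at 23.0 kcal/mol above the minimum at the reactant end of the path; C1-H9 is 2.15 Å long (bond order 0.00), C9-C8 is 2.33 Å long (0.06), C9-H9 is 1.09 Å long (0.88).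

The next place to inspect is the middle of the stretch, again with the same three contacts: the hydrogen between its two carbons, and the ring-closing carbon-carbon contact. There, 48% into that stretch the energy stands at 60.0 kcal/mol; C1-H9 is 1.76 Å long (bond order 0.10), C9-C8 is 1.89 Å long (0.38), C9-H9 is 1.25 Å long (0.50).

Where does the saddle point stand relative to these points? On the optimised path, the transition state comes at 58% of the stretch of the path in which the bonds change, and judged by how far the bond changes have come, the transition state is central. Do the changes come in separate episodes? According to the bond orders, along the path the bonds change in one stage. What can be said of the three bonds at the saddle point itself? There, at the transition state, C1-H9 is less advanced than C9-C8, and at the transition state, C1-H9 is less advanced than C9-H9.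

The remaining question is the height of the saddle point. The calculation finds a barrier of 65.5 kcal/mol in electronic energy above the minimum at the reactant end of the path at B3LYP-D3(BJ)/def2-SVP in the gas phase. Single-point energies on the same geometries yield a barrier of 66.4 kcal/mol in electronic energy above the minimum at the reactant end of the path at ωB97M-V/def2-TZVP//B3LYP-D3(BJ)/def2-SVP in the gas phase.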